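Start with what sits on the reacting atoms in the reaction as drawn: `FC(F)(F)[C:5]#[N+:3][O-:6].COC(=O)[C:4]1=[CH:2]CCC1=O>>COC(=O)[C@:4]12C(=O)CC[C@H:2]1[C:5](C(F)(F)F)=[N:3][O:6]2`. As drawn, from left to right, this step is a 1,3-dipolar cycloaddition of a nitrile oxide to an alkene. Take the left-hand molecule, `[O-:6][N+:3]#[C:5]C(F)(F)F`. You have a chain of three atoms, C5, N3 and O6, with C5 triply bonded to N3, a positive formal charge on N3 and a negative one on O6. The trifluoromethyl group stands on C5, and that is the one substituent this molecule has. Now the alkene, `COC(=O)[C:4]1=[CH:2]CCC1=O`. Its double bond, C2-C4, lies inside a five-membered carbon ring. What does C4 carry? A methyl ester group, and its ring neighbour on the other side is a ketone carbon, so two carbonyl groups stand right on C4. And C2? One hydrogen and a ring methylene. Which atoms meet? Two bonds form: C5-C2 and O6-C4. C5-N3 drops to a double bond, and C2-C4 drops to a single bond. The formal charges on N3 and O6 are gone in the product as drawn. At the saddle point the reacting atoms C2, C4, C5, N3 and O6 form a ring of five atoms, and a carbonyl group on C4 is s-cis to the reacting C2-C4 double bond. What is new in the product, `COC(=O)[C@@:4]12[O:6][N:3]=[C:5](C(F)(F)F)[C@@H:2]1CCC2=O`? A five-membered ring of C2, C5, N3, O6 and C4, fused to the carbon ring along C2-C4. C4 now bears O6 beside the ester group and the ketone carbon, C2 bears C5 beside its hydrogen, and C5 carries the trifluoromethyl group and a double bond to N3. Both barriers are electronic energies in the gas phase, counted from the separated molecules, on geometries from B3LYP-D3(BJ)/def2-SVP. The barrier of this step: 13.6 kcal/mol at M06-2X/def2-TZVP; 10.8 kcal/mol at ωB97M-V/def2-TZVP; the move, -2.8 kcal/mol. That move has a median of -3.1 kcal/mol in its class (1,453 steps computed alike) and runs from -3.7 kcal/mol to -2.2 kcal/mol in eight of ten: this step lies inside that span. For a next step of this class computed alike: add the class's median to the barrier at M06-2X/def2-TZVP and allow for 0.9 kcal/mol: so near the sum came to the barrier at ωB97M-V/def2-TZVP in eight of ten or more of these steps. On this step itself 13.6 kcal/mol with the median added gives 10.5 kcal/mol, 0.3 kcal/mol from the 10.8 kcal/mol at ωB97M-V/def2-TZVP: within that allowance.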